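`COc1cccc([S@@:6](=[O:9])[S:8][CH:3](C)C)c1`

The bonds H3-O9, H3-C3 and S8-S6 are the ones to make and break in `COc1cccc([S@@:6](=[O:9])[S:8][CH:3](C)C)c1>>COc1cccc([S:6][OH:9])c1.C[C:3](C)=[S:8]`. As drawn, from left to right, this step is a syn elimination of a thiosulfinate over five centres, giving a thiocarbonyl compound and a sulfenic acid.

What stands on the left side? One molecule, `COc1cccc([S@@:6](=[O:9])[S:8][CH:3](C)C)c1`. Its S6 carries a double bond to O9 and a single bond to S8, and S8 is joined to C3, the central carbon of an isopropyl group. H3 is the one hydrogen on C3, which also bears two methyl groups. S6 bears a benzene ring with a methoxy group in the meta position, and S6 is drawn as a stereocentre.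

What stands on the right side? Two molecules. One is the sulfenic acid `COc1cccc([S:6][OH:9])c1`, which keeps the methoxy-substituted benzene ring; its S6 is drawn with no stereocentre. The other is the thiocarbonyl compound `C[C:3](C)=[S:8]`, which holds C3 and S8.

Which bonds are new, and which are gone? H3-O9 forms, joining the hydrogen from C3 to the oxygen on S6. H3-C3 breaks. S8-S6 breaks, and this parts the one molecule into two. C3-S8 rises to a double bond. S6-O9 drops to a single bond.

Which atoms react? S6, O9, H3, C3 and S8 form a ring of five atoms at the transition state.

In this class one molecule becomes two; a single level serves throughout, B3LYP-D3(BJ)/def2-SVP in the gas phase, for geometries and harmonic frequencies too; both reaction energies are taken between the separate, relaxed molecules of the two sides, the reactant side's energy being taken off the product side's; each species counts as an ideal gas at 1 atm, 298.15 K; what is called the entropy term is minus the temperature times the change of entropy: plus where entropy is lost, minus where it is gained.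

In electronic energy the reaction energy is 12.2 kcal/mol, in free energy -3.2 kcal/mol: this step's correction comes to -15.4 kcal/mol.

The entropy term alone comes to -13.2 kcal/mol: two molecules move and turn freely where one did, and what was vibration is now free motion; beside the entropy term stands -2.2 kcal/mol of zero-point energy and thermal enthalpy.

Over 8,900 computed steps of every class in which one molecule becomes two (up to 27 non-hydrogen atoms), the correction has a median of -15.2 kcal/mol, and four in five lie between -17.1 kcal/mol and -13.4 kcal/mol; where no class is known, the rule by the count of molecules serves: take 15.2 kcal/mol off the electronic reaction energy and keep a margin of 1.9 kcal/mol. The margin is too narrow for some kinds of splitting, though, which take off about 18 kcal/mol.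

-14.2 kcal/mol is the median correction of 96 counted steps of this one class; four in five of them lie from -15.5 kcal/mol to -13.5 kcal/mol; this step's own correction lies inside that range.

The reaction energy in free energy of a further step of this class is estimated as its electronic reaction energy less 14.2 kcal/mol, the margin being 1.3 kcal/mol, and at least four in five of the counted corrections lie that near the median; such a margin covers the correction alone and says nothing of how accurate either reaction energy is.

On this step, by the count of molecules alone, 12.2 kcal/mol less 15.2 kcal/mol gives -3.0 kcal/mol, which lies 0.2 kcal/mol from the computed -3.2 kcal/mol: inside the count's margin of 1.9 kcal/mol.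

The class's rule on this step: 12.2 kcal/mol less 14.2 kcal/mol gives -2.0 kcal/mol, which lies 1.2 kcal/mol from the computed -3.2 kcal/mol, inside the class's margin of 1.3 kcal/mol; the nearer estimate is the one by the count of molecules.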